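Student: How high is the barrier of this step, and how far does that number differ from one level of theory to the next?

Tutor: Begin with the ring of atoms in which the bonds change, and for that take the reaction as drawn: `C/[CH:6]=[CH:1]\[CH:8]=[O:9].C/[CH:5]=[CH:4]\c1ccco1>>C[C@H:6]1[CH:1]=[CH:8][O:9][C@@H:5](C)[C@H:4]1c1ccco1`. At the saddle point, C6, C1, C8, O9, C5 and C4 make up a ring of six atoms, and the shape of the transition state is exo. One molecule on the left holds the chain of C6, C1, C8 and O9, with a double bond between C6 and C1, another between C8 and O9, and a methyl group on C6. The other molecule holds a double bond between C4 and C5, with a furan ring on C4 and a methyl group on C5. Two bonds form: C6-C4 and O9-C5. C1-C8 rises to a double bond, while C6-C1, C8-O9 and C4-C5 each drop to a single bond.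

As drawn, from left to right, this step is a hetero-Diels-Alder reaction of a heterodiene with an alkene.

The saddle point and the minima on both sides were optimised at B3LYP-D3(BJ)/def2-SVP, and every other level here is a single point on those geometries. That leaves two questions. What does each of the other levels do to the barrier? And how high is the barrier at each one?

One convention comes in here: what follows is electronic energy at B3LYP-D3(BJ)/def2-SVP in the gas phase, with each barrier counted from the separated molecules, wherever nothing else is named. Begin the shifts with the level that keeps the functional and takes another basis set: from B3LYP-D3(BJ)/def2-SVP to B3LYP-D3(BJ)/6-31G(d)//B3LYP-D3(BJ)/def2-SVP the barrier, counted from the separated molecules, moves by 0.6 kcal/mol: the two values count as about the same; both barriers are in electronic energy in the gas phase. The next level stays with that basis set and takes another functional: from B3LYP-D3(BJ)/def2-SVP to M06-2X/6-31G(d)//B3LYP-D3(BJ)/def2-SVP the barrier, counted from the separated molecules, rises by 1.6 kcal/mol; both barriers are in electronic energy in the gas phase. Then come three levels that share one basis set, each with its own functional, and we take them one at a time. For the opening one of these, from B3LYP-D3(BJ)/def2-SVP to PBE0-D3(BJ)/def2-TZVP//B3LYP-D3(BJ)/def2-SVP the barrier, counted from the separated molecules, rises by 1.1 kcal/mol; both barriers are in electronic energy in the gas phase. For the next, from B3LYP-D3(BJ)/def2-SVP to ωB97M-V/def2-TZVP//B3LYP-D3(BJ)/def2-SVP the barrier, counted from the separated molecules, rises by 4.8 kcal/mol; both barriers are in electronic energy in the gas phase. For the closing one, from B3LYP-D3(BJ)/def2-SVP to ωB97X-D/def2-TZVP//B3LYP-D3(BJ)/def2-SVP the barrier, counted from the separated molecules, rises by 7.0 kcal/mol; both barriers are in electronic energy in the gas phase.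

Now the barriers themselves, in that order of levels, with the geometry's own level at the head. One set of structures, the saddle point and the minima on both sides as optimised at B3LYP-D3(BJ)/def2-SVP, gives a barrier in electronic energy above the separated molecules in the gas phase of 23.0 kcal/mol at B3LYP-D3(BJ)/def2-SVP, 22.4 kcal/mol at B3LYP-D3(BJ)/6-31G(d), 24.6 kcal/mol at M06-2X/6-31G(d), 24.1 kcal/mol at PBE0-D3(BJ)/def2-TZVP, 27.8 kcal/mol at ωB97M-V/def2-TZVP and 30.0 kcal/mol at ωB97X-D/def2-TZVP.

Now the reaction energies, in the same order. The level of the geometries gives a -27.4 kcal/mol reaction energy between the separate, relaxed molecules of the two sides, in electronic energy at B3LYP-D3(BJ)/def2-SVP in the gas phase. Beside it stands a -27.2 kcal/mol reaction energy between the separate, relaxed molecules of the two sides, in electronic energy at B3LYP-D3(BJ)/6-31G(d)//B3LYP-D3(BJ)/def2-SVP in the gas phase. Then comes a -36.2 kcal/mol reaction energy between the separate, relaxed molecules of the two sides, in electronic energy at M06-2X/6-31G(d)//B3LYP-D3(BJ)/def2-SVP in the gas phase. The three levels with the shared basis set open with a -31.9 kcal/mol reaction energy between the separate, relaxed molecules of the two sides, in electronic energy at PBE0-D3(BJ)/def2-TZVP//B3LYP-D3(BJ)/def2-SVP in the gas phase. The next of them brings a -31.9 kcal/mol reaction energy between the separate, relaxed molecules of the two sides, in electronic energy at ωB97M-V/def2-TZVP//B3LYP-D3(BJ)/def2-SVP in the gas phase. The series closes on a -29.4 kcal/mol reaction energy between the separate, relaxed molecules of the two sides, in electronic energy at ωB97X-D/def2-TZVP//B3LYP-D3(BJ)/def2-SVP in the gas phase.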